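One bond has to be made and one has to be broken in `CO/[C:4](=[CH:7]/[CH:9]=[N:1]/C)[CH3:3]>>CO[C:4](/[CH:7]=[CH:9]\[NH:1]C)=[CH2:3]`. H3-N1 forms. H3-C3 breaks. In the reactant, C3 is a methyl carbon attached to C4; C4 carries the methoxy group and is double-bonded to C7; C7 is joined by a single bond to C9; and C9 is double-bonded to N1, which bears a methyl group. The chain from C3 through C4, C7 and C9 to N1 holds five heavy atoms, and H3 passes from one end of it to the other. On the way to the product, C3-C4 rises to a double bond and C7-C9 rises to a double bond, while C4-C7 drops to a single bond and C9-N1 drops to a single bond. As drawn, from left to right, this step is a [1,5] sigmatropic shift of hydrogen from a methyl group, cis to the imine carbon and facing the lone pair of nitrogen, to the nitrogen of a 1-azadiene, giving a dienamine.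

The saddle point and the minima on both sides of it were optimised at B3LYP-D3(BJ)/def2-SVP, and each other level in this discussion is a single point on those structures. Two questions are open. How high is the barrier to this transfer of H3, and how far does the number differ from one level to another? A third concerns the energy between reactant and product. As the common ground for what comes next, the level is B3LYP-D3(BJ)/def2-SVP in the gas phase, the energies are given in electronic energy and a barrier is counted from the reactant at its lowest located minimum, unless something else is named.

The first single point keeps the functional of the optimisation and changes the basis set: in electronic energy in the gas phase, the change from B3LYP-D3(BJ)/def2-SVP to B3LYP-D3(BJ)/6-31G(d)//B3LYP-D3(BJ)/def2-SVP raises the barrier, counted from the reactant at its lowest located minimum, by 4.1 kcal/mol. A second basis set under that same functional comes next: in electronic energy in the gas phase, the change from B3LYP-D3(BJ)/def2-SVP to B3LYP-D3(BJ)/def2-TZVP//B3LYP-D3(BJ)/def2-SVP raises the barrier, counted from the reactant at its lowest located minimum, by 2.9 kcal/mol. The next single point changes the functional as well as the basis set: in electronic energy in the gas phase, the change from B3LYP-D3(BJ)/def2-SVP to M06-2X/def2-TZVP//B3LYP-D3(BJ)/def2-SVP raises the barrier, counted from the reactant at its lowest located minimum, by 4.3 kcal/mol. A further functional, with a basis set of its own, gives the remaining shift: in electronic energy in the gas phase, the change from B3LYP-D3(BJ)/def2-SVP to ωB97X-D/6-311+G(d,p)//B3LYP-D3(BJ)/def2-SVP raises the barrier, counted from the reactant at its lowest located minimum, by 3.7 kcal/mol.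

Now for the barriers themselves, in the same sequence, with one further level, ωB97X-D/def2-SVP, at the end. The barrier in electronic energy above the reactant at its lowest located minimum in the gas phase, always with the saddle point and the minima on both sides as optimised at B3LYP-D3(BJ)/def2-SVP, comes to 25.8 kcal/mol at B3LYP-D3(BJ)/def2-SVP, 29.9 kcal/mol at B3LYP-D3(BJ)/6-31G(d), 28.7 kcal/mol at B3LYP-D3(BJ)/def2-TZVP, 30.1 kcal/mol at M06-2X/def2-TZVP, 29.5 kcal/mol at ωB97X-D/6-311+G(d,p) and 26.9 kcal/mol at ωB97X-D/def2-SVP.

The third question concerns the two ends of the path. For the level of the optimisation, the step has a reaction energy that comes to 2.4 kcal/mol in electronic energy between the reactant and the product, each at its lowest located minimum at B3LYP-D3(BJ)/def2-SVP in the gas phase. The two single points with the same functional give a reaction energy that comes to 7.2 kcal/mol in electronic energy between the reactant and the product, each at its lowest located minimum at B3LYP-D3(BJ)/6-31G(d)//B3LYP-D3(BJ)/def2-SVP in the gas phase and a reaction energy that comes to 4.3 kcal/mol in electronic energy between the reactant and the product, each at its lowest located minimum at B3LYP-D3(BJ)/def2-TZVP//B3LYP-D3(BJ)/def2-SVP in the gas phase. Changing the functional as well brings a reaction energy that comes to 3.9 kcal/mol in electronic energy between the reactant and the product, each at its lowest located minimum at M06-2X/def2-TZVP//B3LYP-D3(BJ)/def2-SVP in the gas phase. Next in the sequence stands a reaction energy that comes to 3.9 kcal/mol in electronic energy between the reactant and the product, each at its lowest located minimum at ωB97X-D/6-311+G(d,p)//B3LYP-D3(BJ)/def2-SVP in the gas phase. The sequence closes with a reaction energy that comes to 2.4 kcal/mol in electronic energy between the reactant and the product, each at its lowest located minimum at ωB97X-D/def2-SVP//B3LYP-D3(BJ)/def2-SVP in the gas phase.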